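`COC(=O)[C:1]#[N+:3][N-:9]C.c1cncc(C[C:7]#[CH:2])c1`

The ring of atoms in which the bonds change has five members, C1, N3 and N9 from one molecule and C7 and C2 from the other: `COC(=O)[C:1]#[N+:3][N-:9]C.c1cncc(C[C:7]#[CH:2])c1>>COC(=O)[c:1]1[n:3][n:9](C)[c:7](Cc2cccnc2)[cH:2]1`. One molecule is a short open chain. C1 carries a methyl ester group and is drawn with a triple bond to N3, which bears a positive charge; N3 is joined to N9, which bears a negative charge and a methyl group. The other molecule has a carbon-carbon triple bond at the end of a chain. C2 is the end carbon and carries one hydrogen. C7 carries a methylene group, and that methylene links it to a pyridine ring, at the ring carbon next but one to the ring nitrogen. Two bonds form and none breaks. C1-C2 forms between the ester-bearing carbon of the chain and the hydrogen-bearing end of the triple bond, and N9-C7 forms between the methyl-bearing nitrogen and the carbon with the methylene group. C1-N3 drops to a double bond, and C2-C7 drops to a double bond. The new ring in the product is a pyrazole of five atoms. C2 is its one ring carbon with a hydrogen, and N3 and N9 now carry no formal charge. The numbers of 31 reactions of our own computing, each, as drawn, a 1,3-dipolar cycloaddition of a nitrile imine to an alkyne, stand together on a card (a summary in numbers, counted over reactions of one class) of this reaction's class; these reactions all pair a nitrile imine with a terminal alkyne; for each the path counted is the one that bonds the substituted carbon of the alkyne to the nitrogen end of the dipole; their size: 17 to 23 non-hydrogen atoms in all. Measured from the separated molecules, every barrier here is an electronic energy at ωB97M-V/def2-TZVP//B3LYP-D3(BJ)/def2-SVP in the gas phase. On the card the middle eight tenths of the barriers run from 1.7 kcal/mol to 7.0 kcal/mol, around a median of 3.2 kcal/mol. The card checks itself: one member is left out and estimated by the median of the rest, and so each in turn; the mean miss is 2.1 kcal/mol, and for 55% of the members the estimate comes within two kcal/mol. The estimate for this reaction is 3.2 kcal/mol: the median of the members beside it. This reaction's own calculation finds a barrier of 7.0 kcal/mol. Against the card's middle eight tenths this barrier lies at the span's upper edge, within 0.1 kcal/mol of that end. The estimate is 3.8 kcal/mol too low; this miss is larger than the card's mean error, 2.1 kcal/mol. At the saddle point, C1-C2: between 2.26 Å and 2.34 Å in eight of ten of the card's reactions, 2.30 Å by the card's estimate, 2.28 Å in the calculation; N9-C7: between 2.55 Å and 2.81 Å in eight of ten of the card's reactions, 2.68 Å by the card's estimate, 2.56 Å in the calculation.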